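Two bonds have to be made in `Br[C:4]#[N+:9][O-:7].CC(=O)[C:2]1=[CH:1]C(=O)C=CC1=O>>CC(=O)[C@:2]12C(=O)C=CC(=O)[C@H:1]1[C:4](Br)=[N:9][O:7]2`: C4-C1 and O7-C2. Does anything have to break outright? Nothing does, but you have to find the electrons for those new bonds somewhere, so look at the bonds already in place. C4-N9, drawn as a triple bond, drops to a double bond. C1-C2, drawn as a ring double bond, drops to a single bond.

Now meet the partners. On the left you have a nitrile oxide: C4 carries the bromine and the triple bond to N9, N9 bears the formal positive charge, and O7 bears the formal negative one. On the right you have a quinone, a six-membered ring with two ring carbonyl groups and two carbon-carbon double bonds. Which of those double bonds reacts? It is the one between C1 and C2, where C2 carries the acetyl group and C1 carries a hydrogen. So the oxygen end of the nitrile oxide goes to the acetyl-bearing carbon, and the bromine-bearing carbon goes to the carbon with the hydrogen.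

What do you get? C1, C2, O7, N9 and C4 close a five-membered ring, fused to the six-membered ring at C1 and C2. Both formal charges are gone from the drawing. C2 is now a quaternary carbon, bonded to the acetyl group, O7, C1 and a ring carbonyl carbon. The other ring double bond and all three carbonyl groups stand as they did.

Between these two ends lies one saddle point, where the reacting atoms form a ring of five atoms, and the calculation describes a carbonyl group there as s-cis to the reacting double bond beside it. How high is it?

Energies are electronic, at B3LYP-D3(BJ)/def2-SVP; the barrier is counted from the complex of the two partners; each number in a solvent rests on single points at the gas-phase geometries and is set against the gas phase; 0.5 kcal/mol or less counts as about the same.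

The calculation finds a barrier of 7.7 kcal/mol in the gas phase for this step.

The conductor-like model raises the barrier by 0.6 kcal/mol in acetonitrile and raises it by 0.3 kcal/mol in toluene: the second counts as about the same as in the gas phase.

SMD raises the barrier by 0.4 kcal/mol in acetonitrile and raises it by 0.4 kcal/mol in toluene: both count as about the same as in the gas phase.

The conductor-like model and SMD lie within 0.5 kcal/mol of each other in the barrier, for each solvent.

By charge is meant the IAO charge.

The labelled atoms are C1 and C2 of the quinone ring and C4, N9 and O7 of the nitrile oxide; at them C4-C1 and O7-C2 form, C4-N9 drops to a double bond, C1-C2 drops to a single bond, and O7-N9 is drawn single on both sides.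

At the transition state the labelled atoms bear 0.23 e less charge, signs aside, than at the reactant end of the path.

Of every 100 steps computed alike whose labelled atoms bear over 0.10 e less charge, signs aside, at the transition state, acetonitrile in the conductor-like model lowers the barrier in 31, leaves it about the same in 36 and raises it in 33: this step is one of the 33 with the higher barrier; in SMD acetonitrile leaves this step's barrier about the same.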